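Which groups sit on or next to the reacting atoms of `COC(OC)[C:7]1=[CH:6][C@H:5](C)[S:1](=O)(=O)[CH2:2]1>>COC(OC)[C:7](/[CH:6]=[CH:5]\C)=[CH2:2].O=[S:1]=O`? C7 carries a dimethoxymethyl group: a carbon with one hydrogen and two methoxy groups, bonded directly to C7. C6 bears one hydrogen and is joined to C7 by a double bond. C5 bears a methyl group and one hydrogen, and it is a stereocentre as drawn. C2 is a methylene carbon with two hydrogens and no other substituent. S1 carries two oxygens, each doubly bonded to it.

How are these atoms linked? The ring as drawn has five atoms. Going round it, S1 is bonded to C5, C5 to C6, C6 to C7, C7 to C2, and C2 back to S1. Sulfur therefore has two carbon neighbours, C5 and C2, and they differ as drawn: C5 bears the methyl group, while C2 bears only hydrogens. The dimethoxymethyl group stands on C7, directly next to C2 and one atom further from C5.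

The step drawn here, read from left to right, is a cheletropic loss of sulfur dioxide from a 3-sulfolene to a diene.

Which bonds break? C5-S1 breaks and C2-S1 breaks. Both of these bonds end at S1, the one atom of the ring that departs. It goes with its two oxygens as `O=S=O`. No new bond forms between atoms that were unbonded in the reactant.

What becomes of the four carbons that stay? They remain a chain, running C2, C7, C6, C5. C5-C6 rises to a double bond. C7-C2 rises to a double bond. C6-C7 drops to a single bond. The drawn double bond of the ring has thus given way to two double bonds at the two ends of the chain.

Where do the groups stand in the product? In the diene `[CH2:2]=[C:7](/[CH:6]=[CH:5]\C)C(OC)OC`, C2 is the methylene end, with its two hydrogens. C5 is the other end, still bearing its methyl group and one hydrogen, and it is no longer a stereocentre. The dimethoxymethyl group stays on C7, an inner carbon of the chain, and C6, the other inner carbon, keeps its hydrogen.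

At B3LYP-D3(BJ)/def2-SVP in the gas phase: electronic energies, counted from the minimum at the reactant end of the path; a bond's progress is the share made of its change in Wiberg bond order between the path's two ends.

23.3 kcal/mol is the barrier, +3.9 kcal/mol the reaction energy.

The saddle point in numbers: C5-S1 2.42 Å (bond order 0.29) and C2-S1 2.33 Å (bond order 0.34).

60%: so far, on the mean, the two breaking bonds have come at the saddle point; over 408 steps of the class, computed alike, the median is 54%, and the middle eight tenths run from 50% to 58%: this step lies over the upper end of that span.

Cut in two at their median reaction energy, +1.1 kcal/mol, these steps stand so: the half with the lower reaction energies has its saddle points at a median of 54%, the other half at 55%: within a point of each other: in this class the two halves do not part; this step is of the half with the higher reaction energies.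

From class to class: of the 87 classes computed alike, the third whose median reaction energies are the most downhill (-107.9 kcal/mol to -31.5 kcal/mol) has its classes' saddle points at a median of 27%, the middle third 39%, the third at the uphill end (-9.5 kcal/mol to +39.7 kcal/mol) 51%; this step's class, at +1.1 kcal/mol, is of the last third; for related steps textbooks know this direction, the more downhill the earlier the saddle point, as the Hammond postulate.

Eight of ten or more of the steps of this step's class keep within 4 points of its median; allow for as much on a next step of the class. On the same geometries the more reliable ωB97M-V/def2-TZVP gives this step a barrier of 39.2 kcal/mol and a reaction energy of +17.0 kcal/mol. At ωB97M-V/def2-TZVP the median reaction energy for this step's class would be about +14 kcal/mol in place of +1.1 kcal/mol.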